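The ring of atoms in which the bonds change belongs to this reaction: `CC(=O)/[CH:4]=[N+:9](/C)[O-:2].C[C:6]#[C:1]CO>>CC(=O)[C@H:4]1[N:9](C)[O:2][C:6](C)=[C:1]1CO`. At the saddle point the reacting atoms C4, N9, O2, C6 and C1 form a ring of five.

As drawn, from left to right, this step is a 1,3-dipolar cycloaddition of a nitrone to an alkyne.

What does the nitrone bring? Its reacting part is a chain of three atoms: C4, N9 and O2. C4 is double-bonded to N9 and carries one hydrogen and an acetyl group. N9 carries a methyl group and a formal positive charge. O2 is bonded to N9 alone and carries a formal negative charge.

What does the alkyne bring? It brings a triple bond between C6 and C1. C6 carries a methyl group and C1 a hydroxymethyl group. The oxygen of that hydroxymethyl group is no reacting atom, and the carbonyl of the acetyl group is none either: their bonds stay as drawn.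

Which bonds form? Two bonds form, both between the two molecules. C4-C1 forms at the carbon end of the nitrone, and O2-C6 forms at its oxygen end. The carbon bearing the hydroxymethyl group is thus the one bonded to C4, and the carbon bearing the methyl group is the one bonded to O2.

Which bonds change as drawn without forming? C4-N9 drops to a single bond. C1-C6, a triple bond in the alkyne, is a double bond in the product.

What is new in the product? It has a five-membered ring, closed through the two new bonds, with the nitrogen and the oxygen as neighbours in it. The molecule carries no formal charge, and C4, with its hydrogen and acetyl group, is a stereocentre.

B3LYP-D3(BJ)/def2-SVP for energies, geometries and harmonic frequencies alike, ideal gases at 298.15 K and 1 atm each; in this class two molecules meet at the saddle point, and barriers count from the separated molecules.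

From electronic to Gibbs free energy a barrier adds three changes: zero-point energy, thermal enthalpy, and entropy times minus the temperature.

This reaction's barrier: 6.9 kcal/mol in electronic energy, 21.6 kcal/mol in free energy; the correction is +14.7 kcal/mol.

Two molecules become one unit at the saddle point, so free motion turns into vibration: the entropy term alone comes to +14.3 kcal/mol.

Over 201 counted reactions of the class: a median of +13.1 kcal/mol, +12.0 kcal/mol to +14.2 kcal/mol for four in five; here it lies over that range.

Adding 13.1 kcal/mol to the electronic barrier of each of these reactions gave the one in free energy to within 1.1 kcal/mol in at least four cases in five: the margin to keep.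

Here: 6.9 kcal/mol plus 13.1 kcal/mol makes 20.0 kcal/mol, against 21.6 kcal/mol computed: 1.6 kcal/mol apart, outside the margin.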